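Let us put the step on the board and look at it for a moment: `CO[CH2:8][C@@H:7](C#N)[O:5][C:2](C)=[O:1]>>CO/[CH:8]=[CH:7]\C#N.C[C:2](=[O:5])[OH:1]`.

The forecaster reasoned at first sight that the carbonyl oxygen O1 would take H8 from C8 as C7-O5 stretched and broke, all in one cyclic event running through H8, C8, C7, O5, C2 and O1.

We can check the drawing for ourselves. C7 carries the cyano group and the ester oxygen O5. Its neighbour C8 carries the methoxy group and H8. O1 is the carbonyl oxygen on C2. Reading from left to right, H8-O1 forms, H8-C8 breaks and C7-O5 breaks. C8-C7 rises to a double bond, O5-C2 rises to a double bond and C2-O1 drops to a single bond.

As drawn, from left to right, this step is an ester pyrolysis (syn elimination of an acid from a carboxylic or carbonic ester).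

What would all this cost? The forecaster reasoned that moving H8 from carbon to a weakly basic carbonyl oxygen would be costly, and that cleaving C7-O5 would add to the cost. The cyano group on C7 was expected to raise the barrier because it should disfavour positive charge on that carbon. The methoxy group on C8 was expected to help by stabilising the incipient double bond and by making H8 somewhat more acidic. The forecaster argued that the conjugated product, with methoxy and cyano at opposite ends, would compensate in part. In the balance the forecaster concluded that these effects would largely cancel, with a slight net rise left over.

Then the geometry. The forecaster pictured a fairly synchronous saddle point. H8 was expected to stand roughly midway between C8 and O1, with the bond to O1 a little the tighter of the two. The forecaster concluded that the transition state would be central.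

Now we open the optimised structures and begin with the bond that H8 leaves. The reactant has H8-C8 measuring 1.11 Å at the reactant end of the path, and the calculation then has H8-C8 measuring 1.29 Å at the transition state. The forecast of 1.35 Å for H8-C8 is 0.06 Å longer than the calculated value and counts as a hit.

We move across to the new bond. Its final value is H8-O1 measuring 0.97 Å at the product end of the path, and the structure at the pass has H8-O1 measuring 1.33 Å at the transition state. The forecast of 1.25 Å for H8-O1 is 0.08 Å shorter than the calculated value and counts as a hit.

The third bond on our list is the one to the ester oxygen. For C7-O5 we start from C7-O5 measuring 1.43 Å at the reactant end of the path and then find C7-O5 measuring 2.01 Å at the transition state.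

Lengths alone leave us comparing unlike bonds, so we want a common scale. Bond orders are Wiberg bond orders in the IAO basis and charges are IAO charges, at B3LYP-D3(BJ)/def2-SVP. How far has each bond come, then? We write up a bond order of 0.34 for H8-O1 at the transition state, a bond order of 0.50 for H8-C8 and a bond order of 0.36 for C7-O5. The guess that H8-O1 would be a little tighter than H8-C8 does not hold: H8-C8 is slightly shorter and has the higher bond order. Around the rest of the cycle the values are a bond order of 1.27 for C8-C7, a bond order of 1.43 for O5-C2 and a bond order of 1.42 for C2-O1.

Each of the three bonds can also be set against its own two ends. H8-O1 has made 40% of its change in bond order. H8-C8 has made 46% of its change in bond order. C7-O5 has made 61% of its change in bond order. On average the three forming and breaking bonds stand at 49% of their change in bond order.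

On the look of the transition state, the blind forecast that the transition state would be central holds: the saddle point is central. Along the path the bonds change in one stage.

What is moving as the system crosses the pass? The structure has a single imaginary frequency of 1262i cm-1. Within that motion, H8-O1 makes up 51% of the stretching of the three forming and breaking bonds in the imaginary mode, H8-C8 makes up 47% of the stretching of the three forming and breaking bonds in the imaginary mode, and C7-O5 makes up 2% of the stretching of the three forming and breaking bonds in the imaginary mode. For the twist about the central carbons we note an angle H8-C8-C7-O5 of -16° at the transition state.

Two atoms deserve a look on the charge side, each compared with itself. The hydrogen in transit goes on the board as 0.12 e on H8 at the reactant end of the path beside 0.25 e on H8 at the transition state. The ester oxygen appears as -0.33 e on O5 at the reactant end of the path beside -0.45 e on O5 at the transition state.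

That leaves the question of height, and we need to fix our terms before we write any energy down. What follows is electronic energy at ωB97M-V/def2-TZVP on geometries from B3LYP-D3(BJ)/def2-SVP in the gas phase, with each barrier counted from the minimum at the reactant end of the path, wherever nothing else is named. For the step as a whole we have a 1.4 kcal/mol reaction energy at ωB97M-V/def2-TZVP//B3LYP-D3(BJ)/def2-SVP in the gas phase, in electronic energy, between the minima at the two ends of the path. The climb to the pass comes out as a 55.2 kcal/mol barrier at ωB97M-V/def2-TZVP//B3LYP-D3(BJ)/def2-SVP in the gas phase, in electronic energy, above the minimum at the reactant end of the path. The blind forecast of 44.0 kcal/mol for the barrier in electronic energy above the minimum at the reactant end of the path at ωB97M-V/def2-TZVP//B3LYP-D3(BJ)/def2-SVP in the gas phase lies 11.2 kcal/mol under the calculated value.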